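`CC/[CH:9]=[N+:4](/C)[O-:1].CO/[CH:3]=[CH:6]/C`

We begin at the board with a ring of five atoms, C9, N4, O1, C6 and C3, and we draw the reaction around it: `CC/[CH:9]=[N+:4](/C)[O-:1].CO/[CH:3]=[CH:6]/C>>CC[C@H:9]1[N:4](C)[O:1][C@@H:6](C)[C@@H:3]1OC`. Let us take the two molecules in turn. In `CC/[CH:9]=[N+:4](/C)[O-:1]` three of the ring atoms stand in a chain: C9 is double-bonded to N4, and N4 is singly bonded to O1. N4 carries the formal positive charge and a methyl group, O1 carries the formal negative charge, and C9 carries an ethyl group and a hydrogen. In `CO/[CH:3]=[CH:6]/C` the other two ring atoms are joined by the double bond C3-C6. C3 carries a methoxy group and C6 a methyl group.

The step drawn here, read from left to right, is a 1,3-dipolar cycloaddition of a nitrone to an alkene.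

Now we count what has to change on the way to the right-hand side, `CC[C@H:9]1[N:4](C)[O:1][C@@H:6](C)[C@@H:3]1OC`. Two bonds form: C9-C3 and O1-C6. C9-N4 drops to a single bond, and C3-C6 drops to a single bond too. Reading round the new ring from O1, we pass N4, C9, C3 and C6 and come back to O1. The ethyl group stays on C9, the methoxy group on C3, and a methyl group on each of C6 and N4. The formal charges on N4 and O1 are gone from the drawing, and C9, C3 and C6 are drawn with a fixed configuration. The path that we follow here is the exo one, going by the methyl group on C6; the methoxy group lies endo. Endo and exo go by the alkene's methyl group here, and not by its ether group.

The drawing gives us the bonds, and it leaves two matters open: the height of the climb and its place on the path. Let us put two conventions in the corner of the board. There we note that what follows is electronic energy at B3LYP-D3(BJ)/def2-SVP in the gas phase, with each barrier counted from the complex of the two partners, wherever nothing else is named. Beside it we note that the charges are IAO charges and the bond orders are of Wiberg's kind, in the IAO basis.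

Where does the transition state lie? The transition state is reached at 45% of the stretch of the path in which the bonds change. Our eyes go to C9-C3 and O1-C6 there, and 45% of the way along the stretch of the path in which the bonds change, the electronic energy at B3LYP-D3(BJ)/def2-SVP in the gas phase lies 18.3 kcal/mol above the complex of the two partners; C9-C3 measures 2.16 Å (bond order 0.40), O1-C6 measures 2.11 Å (0.35).

How high is the barrier? It comes out as a barrier of 18.3 kcal/mol at B3LYP-D3(BJ)/def2-SVP in the gas phase, in electronic energy, above the complex of the two partners. Beside it stands a barrier of 22.0 kcal/mol at ωB97M-V/def2-TZVP//B3LYP-D3(BJ)/def2-SVP in the gas phase, in electronic energy, above the complex of the two partners.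

Is this transition state early, central or late? Early or late is judged here by the bond orders: on average the two forming bonds have come 39% of their way at the transition state (early under 40%, late over 60%), which makes it early; the place on the way, in per cent of the stretch, is a second measure. Along the path the bonds change in one stage.

Then we look at C9-C3 and O1-C6 again. 98% of the way along the stretch of the path in which the bonds change, the electronic energy at B3LYP-D3(BJ)/def2-SVP in the gas phase lies 12.5 kcal/mol below the complex of the two partners; C9-C3 measures 1.62 Å (bond order 0.92), O1-C6 measures 1.58 Å (0.86).

The point at 98% of that stretch is not the path's end: its energy stands 9.0 kcal/mol above the minimum at the product end of the path. The calculation gives a -21.5 kcal/mol reaction energy at B3LYP-D3(BJ)/def2-SVP in the gas phase, in electronic energy, between the minima at the two ends of the path.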